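Start with the reactant, `CS[C:4](=[S:7])[O:2][CH2:8][CH2:1]C(F)(F)C(F)(F)F`. C4 carries three groups: a methylthio group, the thiocarbonyl sulfur S7 and the oxygen O2. O2 links C4 to C8, a methylene carbon. C8 is joined to C1, a second methylene carbon, and C1 carries the pentafluoroethyl group and the hydrogen H1. No fluorine stands on C1 or C8; the fluorines begin on the carbon bonded to C1. The whole reaction as drawn is `CS[C:4](=[S:7])[O:2][CH2:8][CH2:1]C(F)(F)C(F)(F)F>>CS[C:4]([SH:7])=[O:2].FC(F)(F)C(F)(F)[CH:1]=[CH2:8]`.

The step drawn here, read from left to right, is a Chugaev elimination.

One molecule goes in and two come out. H1 is handed from C1 to S7: the H1-S7 bond forms and the H1-C1 bond breaks. The C8-O2 bond breaks too, and that cut separates the fluorinated chain from the sulfur-bearing fragment. C1-C8 rises to a double bond. O2-C4 rises to a double bond, and C4-S7 drops to a single bond. That makes one bond formed, two broken and three changing order. The bond from C4 to the methylthio sulfur stays as drawn, as does the bond from C1 to the pentafluoroethyl group. At the saddle point the reacting atoms form a ring of six atoms, running C1, H1, S7, C4, O2, C8 and back to C1. New in `CS[C:4](=[O:2])[SH:7]` are the carbonyl at C4 and the hydrogen on S7, now a thiol sulfur. New in `[CH2:8]=[CH:1]C(F)(F)C(F)(F)F` is the alkene, with C8 as its methylene end and C1 bearing one hydrogen and the pentafluoroethyl group.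

Counted from the reactant at its lowest located minimum: electronic energies, gas phase, geometries from B3LYP-D3(BJ)/def2-SVP throughout. The barrier of this step: 40.1 kcal/mol at B3LYP-D3(BJ)/def2-SVP; 37.4 kcal/mol at B3LYP-D3(BJ)/def2-TZVP; the move, -2.7 kcal/mol. The 105 steps of its class computed alike show -1.6 kcal/mol in the median for that change, eight of ten between -2.3 kcal/mol and -1.0 kcal/mol: this step lies under the lower end of that span. The barrier at B3LYP-D3(BJ)/def2-SVP with the class's median added came within 0.7 kcal/mol of the barrier at B3LYP-D3(BJ)/def2-TZVP in eight of ten or more of these steps: allow for as much on a next step of the class. This step's own sum, 38.5 kcal/mol, misses its barrier at B3LYP-D3(BJ)/def2-TZVP by 1.1 kcal/mol: more than the allowance; without the median added the miss is 2.7 kcal/mol; this step is itself among the 105 steps counted.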